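I start with the two molecules as drawn. One partner is `C=CC`, with labels `C[CH:1]=[CH2:3]`. C1 is the inner alkene carbon and carries the methyl group. C3 is the terminal methylene end. The other partner is `[H]/N=C/NN`, with labels `[H]/N=C/[NH:6][NH2:4]`. N6 bears H6 and is attached to the carbon of the imine group. N4 is the terminal amino nitrogen and bears H4. N6 and N4 are bonded to each other.

Next I write down what must happen. C1-H6 forms and C3-H4 forms. H6-N6 breaks and H4-N4 breaks. N6-N4 rises to a double bond, and C1-C3 drops to a single bond. The products are `[H]/[N:4]=[N:6]\C=N\[H]` and `C[CH2:1][CH3:3]`. The reacting atoms C1, H6, N6, N4, H4 and C3 close a ring of six atoms at the transition state. Two hydrogens cross from nitrogen to carbon in the same step.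

What would one expect from the structures alone? The forecaster reasoned that the two transfers are unequal. It reasoned that H4 on the unconjugated terminal nitrogen is the more loosely bound, more hydridic hydrogen. It reasoned that H6 on the nitrogen next to the imine is more like a proton. H4 should therefore leave N4 before H6 leaves N6, and the forecaster pictured two stages through a single transition state. The forecaster judged the step roughly thermoneutral to mildly exothermic, so the transition state was expected to be central. The forecaster argued that dehydrogenating this donor is costly, and it expected a barrier above that of a diazene reduction.

Now I walk the path. I need conventions before any number. For the energies, the level is B3LYP-D3(BJ)/def2-SVP in the gas phase and the energies are given in electronic energy, unless something else is named; a barrier is counted from the complex of the two partners. For the bonds, by bond order is meant the Wiberg bond order in the IAO basis, by charge the IAO charge.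

I look at the four bonds to hydrogen at the reactant end of the stretch. 1% into the stretch of the path in which the bonds change, the electronic energy at B3LYP-D3(BJ)/def2-SVP in the gas phase stands at 21.2 kcal/mol above the complex of the two partners; C1-H6 is 1.85 Å long (bond order 0.07), C3-H4 is 1.99 Å long (0.04), H6-N6 is 1.04 Å long (0.82), H4-N4 is 1.00 Å long (0.89).

Where is the top? The transition state lies at 40% of the stretch of the path in which the bonds change. The climb to it appears as a barrier in electronic energy above the complex of the two partners at B3LYP-D3(BJ)/def2-SVP in the gas phase that comes to 44.8 kcal/mol. On the same geometries, the second level yields a barrier in electronic energy above the complex of the two partners at ωB97M-V/def2-TZVP//B3LYP-D3(BJ)/def2-SVP in the gas phase that comes to 55.4 kcal/mol. On the height, the blind forecast of 36.0 kcal/mol for the barrier in electronic energy above the complex of the two partners at B3LYP-D3(BJ)/def2-SVP in the gas phase lies 8.8 kcal/mol under the calculated value.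

Now I want the position judged by the bonds themselves. The blind forecast that the transition state would be central holds: judged by how far the bond changes have come, the transition state is central.

I compare the two hydrogens at the saddle point. For the carbon side, at the transition state, C3-H4 is less advanced than C1-H6. For the nitrogen side, at the transition state, H4-N4 is less advanced than H6-N6.

I move past the top and look at H4, between N4 and C3. 49% into the stretch of the path in which the bonds change, the electronic energy at B3LYP-D3(BJ)/def2-SVP in the gas phase stands at 42.9 kcal/mol above the complex of the two partners; C1-H6 is 1.15 Å long (bond order 0.75), C3-H4 is 1.39 Å long (0.43), H6-N6 is 1.66 Å long (0.16), H4-N4 is 1.24 Å long (0.49).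

When does each bond cross its midpoint? For the H6 pair, H6-N6 reaches half of its change at 27% of the stretch of the path in which the bonds change, and C1-H6 reaches half of its change at 29% of that stretch. For the H4 pair, H4-N4 reaches half of its change at 50% of that stretch, and C3-H4 reaches half of its change at 50% of that stretch.

That brings me to the sequence of the two breaking bonds. The blind forecast that H4-N4 would change before H6-N6 along the path does not hold: along the path H4-N4 lags behind H6-N6.

One question is left, the shape of the path as a whole: the forecast that the path would run in two stages does not hold: the path has a single stage.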